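The question: in `C=[C:4]([N:5]=[C:6](N)N)[NH:2]N>>C=[C:4]=[N:5][C:6](N)(N)[NH:2]N`, where a methylene end and a hydrazinyl group sit on C4 and two amino groups sit on C6, which bonds change, and how far does the barrier of the step differ between two kinds of calculation on one set of geometries?

In this step, as in every member of its class, a carbon-nitrogen bond forms, a carbon-nitrogen bond breaks, a carbon-nitrogen single bond becomes a double bond and a carbon-nitrogen double bond becomes a single bond; the members are steps that start from one molecule, all from a public data set and recomputed here. For the class it counts which bonds change and which of them share an atom, nothing else in the molecule; no member has more than 10 non-hydrogen atoms.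

The reactant is an open-chain guanidine that carries its substituent on N5. C4 is an alkene carbon, with a double bond to the methylene carbon and single bonds to N5 and N2. N5 bears no hydrogen and is double-bonded to C6. N2 bears one hydrogen and an amino group. The step carries the hydrazinyl group from C4 to C6, across N5. The N2-C6 bond forms and the N2-C4 bond breaks, while C6-N5 drops to a single bond and C4-N5 rises to a double bond. At the saddle point the reacting atoms N2, C4, N5 and C6 form a ring of four atoms. The product is a ketenimine: C4 now has double bonds on both sides, to the methylene carbon and to N5, and C6 is a saturated carbon bearing four nitrogen atoms.

Both barriers are electronic energies in the gas phase, counted from the minimum at the reactant end of the path, on geometries from B3LYP-D3(BJ)/def2-SVP. This step's barrier reads 62.7 kcal/mol at B3LYP-D3(BJ)/def2-SVP and 59.7 kcal/mol at ωB97M-V/def2-TZVP, a move by -3.0 kcal/mol. In its class, 116 steps computed alike, the same change comes to -1.3 kcal/mol in the median and to between -3.4 kcal/mol and +0.4 kcal/mol in eight of ten: this step lies inside that span. The class's median move, -1.3 kcal/mol, is smaller than the allowance, so it is the allowance that counts; for a next step of this class computed alike, add the class's median to its barrier at B3LYP-D3(BJ)/def2-SVP and allow 2.1 kcal/mol either way for the barrier at ωB97M-V/def2-TZVP: of the steps counted, eight of ten or more bear that out. Left as it stands, this step's 62.7 kcal/mol at B3LYP-D3(BJ)/def2-SVP lies 3.0 kcal/mol from its barrier at ωB97M-V/def2-TZVP; adding the median gives 61.4 kcal/mol and leaves 1.7 kcal/mol: within the allowance. This step is itself among the 116 steps counted.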